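In `[BH3-:5][NH3+:1].C[C:3](C)=[N:2]c1ccoc1>>[BH2:5][NH2:1].C[CH:3](C)[NH:2]c1ccoc1`, the bonds H1-N2 and H5-C3 have to form, and the bonds H1-N1 and B5-H5 have to break. As drawn, from left to right, this step is a transfer of two hydrogens from an amine borane to an imine. The amine borane is ammonia borane itself: N1 bears three hydrogens, one of them H1, and B5 bears three hydrogens, one of them H5. The drawing gives N1 a formal positive charge and B5 a formal negative charge. The imine carries two methyl groups on C3, which is doubly bonded to N2, and N2 also bears a furan ring. This ring has five atoms, one of them oxygen, and its point of attachment is a ring carbon with no bond to that oxygen. N2 and C3 are the two ends of the double bond, and each end receives one hydrogen, N2 from the nitrogen of the amine borane and C3 from its boron. C3-N2 drops to a single bond. In the amine, C3 is now a saturated carbon bearing the former H5, and N2 is an amine nitrogen bearing the former H1. In the other product, B5 and N1 each bear two hydrogens, and neither carries a formal charge. The two barriers told here count from the separated molecules; in this class two molecules meet at the saddle point; all at B3LYP-D3(BJ)/def2-SVP, geometries and harmonic frequencies too, as ideal gases at 298.15 K and 1 atm each. A Gibbs free energy of activation adds to the electronic barrier the changes in zero-point energy, thermal enthalpy and, times minus the temperature, entropy. This step's barrier goes from 5.4 kcal/mol in electronic energy to 16.1 kcal/mol in free energy: by +10.7 kcal/mol. Two molecules become one unit at the saddle point, so free motion turns into vibration: the entropy term alone comes to +12.9 kcal/mol. 84 of this class's steps give a median correction of +10.3 kcal/mol; their middle four fifths span +9.1 kcal/mol to +11.7 kcal/mol; the step told here lies inside that range. Adding 10.3 kcal/mol to the electronic barrier of each of these steps gave the one in free energy to within 1.4 kcal/mol in at least four cases in five: the margin to keep. Here: 15.7 kcal/mol by the sum, 16.1 kcal/mol by the calculation: 0.4 kcal/mol apart, inside the margin. On the same geometries the more reliable ωB97M-V/def2-TZVP gives this step an electronic barrier of 13.2 kcal/mol.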